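Today you have one pair of starting structures and two ways of joining them: the ketene `COC(OC)[C:3](=[C:2]=[O:5])[C:4](C)=[O:10]` and the alkyne `C[C:9]#[CH:1]`. Look at the ketene. C3 carries the dimethoxymethyl group and has two further neighbours: the ketene carbon C2, which holds O5, and the acyl carbon C4, which holds a methyl group and O10. The chain from O10 through C4 and C3 to C2 is the stretch that the alkyne bridges. Now look at the alkyne. Its two carbons differ: C9 carries the methyl group, and C1 carries the hydrogen. Which alkyne carbon goes to which end of the chain? That is the whole fork.

Two new bonds form on each arm. On the substituted carbon at acyl oxygen path, O10-C9 forms and C2-C1 forms, as you can read from `COC(OC)[C:3](=[C:2]=[O:5])[C:4](C)=[O:10].C[C:9]#[CH:1]>>COC(OC)[c:3]1[c:2](=[O:5])[cH:1][c:9](C)[o:10][c:4]1C`, and the product is `COC(OC)[c:3]1[c:4](C)[o:10][c:9](C)[cH:1][c:2]1=[O:5]`. On the substituted carbon at ketene carbon path, O10-C1 forms and C2-C9 forms, as in `COC(OC)[C:3](=[C:2]=[O:5])[C:4](C)=[O:10].C[C:9]#[CH:1]>>COC(OC)[c:3]1[c:2](=[O:5])[c:9](C)[cH:1][o:10][c:4]1C`, and the product is `COC(OC)[c:3]1[c:4](C)[o:10][cH:1][c:9](C)[c:2]1=[O:5]`. Both products hold a six-membered ring. What do the two arms share? In each, C4-C3 rises to a double bond, while O10-C4 and C3-C2 each drop to a single bond. The triple bond of the alkyne ends as a double bond in the ring, and the dimethoxymethyl group stays on C3. What differs is where the methyl group of the alkyne lands: beside O10 in one product, beside C2 in the other.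

You have three things to settle. How far has each new bond come at each transition state? How high is each barrier? And what tells the two transition states apart?

A word on the yardstick for bonds: the bond orders are of Wiberg's kind, in the IAO basis, at B3LYP-D3(BJ)/def2-SVP. Start with the arm that joins C9 to O10. Its saddle point shows O10-C9 at 2.37 Å and C2-C1 at 1.98 Å at the transition state of the substituted carbon at acyl oxygen path. Now the progress of those two bonds: O10-C9 has made 10% of its change in bond order, and C2-C1 has made 36% of its change in bond order.

Cross to the arm that joins C1 to O10. The optimised structure there has O10-C1 at 2.20 Å and C2-C9 at 2.07 Å at the transition state of the substituted carbon at ketene carbon path. Once again, ask about progress: O10-C1 has made 17% of its change in bond order, and C2-C9 has made 32% of its change in bond order.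

How high are these two saddle points? Energies enter the story here, and the level is ωB97M-V/def2-TZVP//B3LYP-D3(BJ)/def2-SVP in the gas phase and the energies are given in electronic energy, unless something else is named; a barrier is counted from the separated molecules. Set the two arms side by side: going from the substituted carbon at acyl oxygen path to the substituted carbon at ketene carbon path raises the barrier in electronic energy above the separated molecules at ωB97M-V/def2-TZVP//B3LYP-D3(BJ)/def2-SVP in the gas phase by 4.7 kcal/mol, from 20.8 kcal/mol to 25.5 kcal/mol. And the verdict of the calculation? The substituted carbon at acyl oxygen path is favoured over the substituted carbon at ketene carbon path, of the paths computed.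

Now go back to the two transition states, one question at a time. Which new bond has come further on each arm? C2-C1 is further along than O10-C9 at the transition state of the substituted carbon at acyl oxygen path, and C2-C9 is further along than O10-C1 at the transition state of the substituted carbon at ketene carbon path. Where do the saddle points stand along their paths? The transition state is early in both paths.

What about the far end of each arm, where the two rings differ in the place of one methyl group? The reaction energy in electronic energy between the separate, relaxed molecules of the two sides at ωB97M-V/def2-TZVP//B3LYP-D3(BJ)/def2-SVP in the gas phase on the substituted carbon at acyl oxygen path, -59.5 kcal/mol, is lower than that on the substituted carbon at ketene carbon path, -57.5 kcal/mol.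

And the two barriers at the level of the geometries? The barrier in electronic energy above the separated molecules at B3LYP-D3(BJ)/def2-SVP in the gas phase on the substituted carbon at ketene carbon path, 17.9 kcal/mol, is higher than that on the substituted carbon at acyl oxygen path, 13.7 kcal/mol.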